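Here is what stands on the board: `[BH3-:4][NH3+:5].C[C:9](C)=[N:1]CC#N>>[BH2:4][NH2:5].C[CH:9](C)[NH:1]CC#N`. Take the left-hand molecule, the one with boron in it. B4 bears a formal negative charge, N5 bears a formal positive charge, and the two atoms are bonded to each other. B4 carries three hydrogens, and H4 is one of them. N5 also carries three hydrogens, and H5 is one of them. Now the other molecule. C9 carries two methyl groups and a double bond to N1. N1 carries a methylene group, and that methylene group bears the cyano group. On the right-hand side, the former H4 is bonded to C9 and the former H5 is bonded to N1, while B4 and N5 each keep two hydrogens and both formal charges are gone. So four bonds are marked: H5-N5 and B4-H4 break, H5-N1 and H4-C9 form. H5 goes from one nitrogen to the other, and H4 goes from boron to carbon. C9-N1 drops to a single bond. As drawn, from left to right, this step is a transfer of two hydrogens from an amine borane to an imine.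

Several things are open, and we take each one where the path reaches it. We fix our terms now. Read every energy as electronic energy at B3LYP-D3(BJ)/def2-SVP in the gas phase unless the sentence names something else, and every barrier as measured from the complex of the two partners. Also, the bond orders are of Wiberg's kind, in the IAO basis.

Our eyes go to the two hydrogens, H5 and H4, and to the atoms they leave and reach. At 4% of the stretch of the path in which the bonds change the electronic energy at B3LYP-D3(BJ)/def2-SVP in the gas phase is 9.0 kcal/mol above the complex of the two partners, with H5-N1 at 1.74 Å (bond order 0.12), H4-C9 at 2.05 Å (0.05), H5-N5 at 1.05 Å (0.78), B4-H4 at 1.22 Å (0.91).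

Where does the transition state lie? The transition state comes at 38% of the stretch of the path in which the bonds change. How high is it? The calculation has an 18.3 kcal/mol barrier in electronic energy above the complex of the two partners at B3LYP-D3(BJ)/def2-SVP in the gas phase. Beside that stands a 23.5 kcal/mol barrier in electronic energy above the complex of the two partners at ωB97M-V/def2-TZVP//B3LYP-D3(BJ)/def2-SVP in the gas phase.

How far have the four bonds come at the transition state? Early or late is judged here by the bond orders: on average the four forming and breaking bonds have come 39% of their way at the transition state (early under 40%, late over 60%), which makes it early; the place on the way, in per cent of the stretch, is a second measure. Do H5-N5 and H5-N1 change together or one after the other? Along the path H5-N1 and H5-N5 change together. And what of B4-H4 and H4-C9 at the transition state? B4-H4 and H4-C9 are about equally far along at the transition state. As for the shape of the profile, the path runs in one stage.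

Now we look again at H5-N1, H4-C9, H5-N5 and B4-H4. At 51% of the stretch of the path in which the bonds change the electronic energy at B3LYP-D3(BJ)/def2-SVP in the gas phase is 6.8 kcal/mol above the complex of the two partners, with H5-N1 at 1.07 Å (bond order 0.71), H4-C9 at 1.24 Å (0.65), H5-N5 at 1.55 Å (0.20), B4-H4 at 1.53 Å (0.28). From the point at 51% of that stretch the energy has 27.0 kcal/mol yet to fall to the minimum at the product end of the path. The calculation finds a reaction energy of -20.2 kcal/mol in electronic energy between the minima at the two ends of the path at B3LYP-D3(BJ)/def2-SVP in the gas phase.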